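Two bonds have to be made in `C/[N+:4]([CH2-:8])=[CH:3]/[C:7](C)=O.C/[CH:2]=[CH:5]/C(F)(F)F>>C[N:4]1[CH2:8][C@@H:2](C)[C@H:5](C(F)(F)F)[C@@H:3]1[C:7](C)=O`, C3-C5 and C8-C2, and the alkene bond C5-C2 drops to a single bond. The step drawn here, read from left to right, is a 1,3-dipolar cycloaddition of an azomethine ylide to an alkene. The ylide `[CH2-:8]/[N+:4](C)=[CH:3]\[C:7](C)=O` has a chain of three reacting atoms, C8, N4 and C3. N4 stands in the middle, carries the positive formal charge and bears a methyl group; C8 is a methylene end with the negative formal charge. C3 bears one hydrogen and is double-bonded to N4, and its other neighbour is C7, the carbonyl carbon of an acetyl group. The alkene `C/[CH:2]=[CH:5]/C(F)(F)F` is trans as drawn: C2 bears a methyl group and C5 a trifluoromethyl group, and each carries one hydrogen. The product `C[C:7](=O)[C@H:3]1[C@@H:5](C(F)(F)F)[C@H:2](C)[CH2:8][N:4]1C` is a neutral five-membered ring of N4, C8, C2, C5 and C3, in which the bond from N4 to C3 is drawn single and C2, C5 and C3 are new stereocentres. On geometries from B3LYP-D3(BJ)/def2-SVP throughout: electronic energies in the gas phase, with barriers from the separated molecules. This step's barrier is 2.1 kcal/mol at B3LYP-D3(BJ)/def2-SVP and 7.6 kcal/mol at ωB97M-V/def2-TZVP: it moves by +5.5 kcal/mol. Eight of ten of the 170 steps of its class computed alike show a move between +2.4 kcal/mol and +5.0 kcal/mol, with a median of +3.7 kcal/mol: this step lies over the upper end of that span. For a next step of this class computed alike: add the class's median to the barrier at B3LYP-D3(BJ)/def2-SVP and allow for 1.3 kcal/mol: in eight of ten or more of these steps the sum lay that near the barrier at ωB97M-V/def2-TZVP. Left as it stands, this step's 2.1 kcal/mol at B3LYP-D3(BJ)/def2-SVP lies 5.5 kcal/mol from its barrier at ωB97M-V/def2-TZVP; with the median added the sum reads 5.8 kcal/mol and misses by 1.8 kcal/mol: outside the allowance. This step does not belong to the 170 steps counted.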